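`Br[C:8]#[N+:6][O-:3].C/[CH:1]=[CH:9]/c1ccc(C(F)(F)F)cc1`

Let us start with what has to be made and broken: C8-C1 forms, O3-C9 forms and C1-C9 drops to a single bond, all in this reaction: `Br[C:8]#[N+:6][O-:3].C/[CH:1]=[CH:9]/c1ccc(C(F)(F)F)cc1>>C[C@@H:1]1[C:8](Br)=[N:6][O:3][C@H:9]1c1ccc(C(F)(F)F)cc1`.

On the left of the board stand two molecules. In `[O-:3][N+:6]#[C:8]Br` a bromine is bonded to C8, C8 is bonded to N6, and N6 is bonded to O3; the formal charges are plus on N6 and minus on O3. C8-N6 is drawn triple there and double in the product. In `C/[CH:1]=[CH:9]/c1ccc(C(F)(F)F)cc1` C1 carries the methyl group and C9 carries a benzene ring, and that ring holds a trifluoromethyl group para to C9. The methyl group and the ring are drawn trans across the double bond C1-C9. On the right, `C[C@@H:1]1[C:8](Br)=[N:6][O:3][C@H:9]1c1ccc(C(F)(F)F)cc1` holds a five-membered ring and carries no formal charges. C8 keeps its bromine.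

As drawn, from left to right, this step is a 1,3-dipolar cycloaddition of a nitrile oxide to an alkene.

Three matters are open for us: where the transition state lies along the path, how high it stands, and whether the two new bonds change together or one after the other. Let us fix our terms. Energies are given in electronic energy at B3LYP-D3(BJ)/def2-SVP in the gas phase and a barrier is counted from the complex of the two partners, unless something else is named. By bond order is meant the Wiberg bond order in the IAO basis.

We follow the path from the reactant end now, and the atoms to watch are C8 and C1, with O3 and C9 beside them. 3% of the way along the stretch of the path in which the bonds change, the electronic energy at B3LYP-D3(BJ)/def2-SVP in the gas phase lies 9.1 kcal/mol above the complex of the two partners; C8-C1 measures 2.54 Å (bond order 0.07), O3-C9 measures 2.68 Å (0.05).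

Where along the stretch does the transition state come? The transition state comes at 24% of the stretch of the path in which the bonds change.

Do we call that early or late? Early or late is judged here by the bond orders: on average the two forming bonds have come 22% of their way at the transition state (early under 40%, late over 60%), which makes it early; the place on the way, in per cent of the stretch, is a second measure.

And how high does it stand? The climb comes out as a 12.4 kcal/mol barrier in electronic energy above the complex of the two partners at B3LYP-D3(BJ)/def2-SVP in the gas phase. Right beside it stands a 15.7 kcal/mol barrier in electronic energy above the complex of the two partners at ωB97M-V/def2-TZVP//B3LYP-D3(BJ)/def2-SVP in the gas phase.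

Now we go back to the same four atoms, C8, C1, O3 and C9, at a second point, on the other side of the saddle point. 73% of the way along the stretch of the path in which the bonds change, the electronic energy at B3LYP-D3(BJ)/def2-SVP in the gas phase lies 15.3 kcal/mol below the complex of the two partners; C8-C1 measures 1.59 Å (bond order 0.92), O3-C9 measures 2.00 Å (0.59).

The path goes on beyond the point at 73% of that stretch: the energy there is still 24.7 kcal/mol above the minimum at the product end of the path. For the step as a whole we have a reaction energy of -40.0 kcal/mol in electronic energy between the minima at the two ends of the path at B3LYP-D3(BJ)/def2-SVP in the gas phase.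

Do C8-C1 and O3-C9 change together, or one after the other? Along the path O3-C9 lags behind C8-C1. On the stretch itself, C8-C1 is half changed at 37% of the stretch of the path in which the bonds change, and O3-C9 is half changed at 58% of that stretch.

The path runs in one stage. On the same geometries the more reliable ωB97M-V/def2-TZVP gives this step a reaction energy of -50.5 kcal/mol.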